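Begin with what you can read off the drawing, the groups on and next to the reacting atoms: `C[N+:8]([CH-:4][C:1](C1OCCO1)=[CH2:9])=[CH2:6]>>C[N:8]1[CH:4]=[C:1](C2OCCO2)[CH2:9][CH2:6]1`. The step drawn here, read from left to right, is a 1,5-electrocyclisation of a C-vinyl azomethine ylide.

Which atoms carry what in the reactant? N8 bears a methyl group and the formal positive charge, and it has a single bond to that methyl group, a single bond to C4 and a double bond to the methylene end C6. C4 bears one hydrogen and the formal negative charge, and a single bond joins it to C1. C1 carries no hydrogen. Its substituent is a dioxolane ring, attached through the ring carbon that sits between the two oxygens, and C1 is doubly bonded to the other methylene end, C9. So the chain runs C6, N8, C4, C1, C9: five atoms in a row with a methylene group at each end.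

Where does the new bond go? Between those two ends: C6-C9 forms. No bond breaks as drawn, and three bonds change order. N8-C6 drops to a single bond, C1-C9 drops to a single bond, and C4-C1 rises to a double bond. What about the dioxolane ring and the methyl group? Neither has a bond on that list of changes. The product is neutral, with both formal charges gone, and it holds a new five-membered ring of N8, C4, C1, C9 and C6, with the double bond C4-C1 inside it.

Both barriers are electronic energies in the gas phase, counted from the reactant at its lowest located minimum, on geometries from B3LYP-D3(BJ)/def2-SVP. This step's barrier reads 10.4 kcal/mol at B3LYP-D3(BJ)/def2-SVP and 11.0 kcal/mol at B3LYP-D3(BJ)/def2-TZVP, a move by +0.6 kcal/mol. Among the 49 steps of its class computed alike the median move is +0.5 kcal/mol; between +0.3 kcal/mol and +1.0 kcal/mol lie eight of ten: this step lies inside that span. The class's median move, +0.5 kcal/mol, is small: what counts on a next step of this class computed alike is the allowance: the barrier at B3LYP-D3(BJ)/def2-SVP with the median added came within 0.5 kcal/mol of the barrier at B3LYP-D3(BJ)/def2-TZVP in eight of ten or more of these steps. On this step itself 10.4 kcal/mol with the median added gives 10.9 kcal/mol, 0.1 kcal/mol from the 11.0 kcal/mol at B3LYP-D3(BJ)/def2-TZVP: within that allowance; taken as it is, the barrier at B3LYP-D3(BJ)/def2-SVP misses that at B3LYP-D3(BJ)/def2-TZVP by 0.6 kcal/mol; this step is one of the 49 steps counted.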